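What can be said before any number comes in? Only what the drawing shows, so start there. Here is the trifluoromethyl member as drawn: `FC(F)(F)/[CH:6]=[CH:5]/[CH:4]=[CH2:1].N#Cc1cccc([CH:7]=[O:9])c1>>N#Cc1cccc([C@@H:7]2[CH2:1][CH:4]=[CH:5][C@H:6](C(F)(F)F)[O:9]2)c1`. C6 is the end carbon of a four-carbon chain and bears the trifluoromethyl group, C5 and C4 stand in the middle of that chain, and C1 at the other end is a bare methylene end. The partner in every member is `N#Cc1cccc([CH:7]=[O:9])c1`. Its aldehyde carbon is C7 and its aldehyde oxygen is O9, and C7 also carries the benzene ring, with the cyano group meta to the aldehyde.

Which bonds have to change? C1-C7 forms and C6-O9 forms, and at the transition state the atoms C1, C4, C5, C6, O9 and C7 make up a ring of six atoms. In the drawn product C4-C5 rises to a double bond, C1-C4 drops to a single bond, C5-C6 drops to a single bond and C7-O9 drops to a single bond. All of this is common to the eight members.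

What differs, then? Only the group on C6, and that group sits directly on a reacting atom. The acetyl member starts from `[CH2:1]=[CH:4]/[CH:5]=[CH:6]/C(C)=O`, the hydrogen member from `[CH2:1]=[CH:4][CH:5]=[CH2:6]`, the methoxy member from `[CH2:1]=[CH:4]/[CH:5]=[CH:6]/OC` and the methyl member from `[CH2:1]=[CH:4]/[CH:5]=[CH:6]/C`. The fluoro member starts from `[CH2:1]=[CH:4]/[CH:5]=[CH:6]/F`, the bromo member from `[CH2:1]=[CH:4]/[CH:5]=[CH:6]/Br` and the methylthio member from `[CH2:1]=[CH:4]/[CH:5]=[CH:6]/SC`. Sorted as drawn, the trifluoromethyl, acetyl and methyl groups reach C6 through a carbon atom, and the acetyl group places a carbonyl right beside C6. The methoxy and methylthio groups reach C6 through oxygen and sulfur, each with a methyl group behind that atom. The fluoro and bromo members put a halogen straight on C6. The hydrogen member leaves C6 a methylene end, just like C1.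

What should such a group do to the barrier? The forecaster reasoned that the aldehyde is electron-poor and that the barrier would fall as the diene becomes richer in electrons. The forecaster expected positive charge to build on C6, so the group there should have a large say. The methoxy group should stabilize that charge best through its lone pair and give the lowest barrier. The methylthio group was expected to do the same less effectively and should come next. A methyl group should follow as a modest donor, with the parent diene behind it. Bromine was thought to be roughly neutral and should land just above hydrogen. Fluorine should withdraw more strongly and lie higher still. The acetyl group should drain density from the diene and raise the barrier markedly. The trifluoromethyl group should destabilize the charge on C6 the most and give the highest barrier of all.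

A claim like that needs numbers, and numbers need a convention. For everything below, the level is ωB97M-V/def2-TZVP//B3LYP-D3(BJ)/def2-SVP in the gas phase, the energies are given in electronic energy and a barrier is counted from the separated molecules, unless something else is named.

The blind forecast that the barriers would rise in the order the methoxy member, the methylthio member, the methyl member, the hydrogen member, the bromo member, the fluoro member, the acetyl member and the trifluoromethyl member does not hold: in rising order of the barrier in electronic energy above the separated molecules at ωB97M-V/def2-TZVP//B3LYP-D3(BJ)/def2-SVP in the gas phase: the methoxy member, 16.3 kcal/mol; the methylthio member, 18.2 kcal/mol; the methyl member, 20.5 kcal/mol, and the fluoro member, 20.6 kcal/mol, about the same; the bromo member, 23.5 kcal/mol, and the acetyl member, 23.8 kcal/mol, and the hydrogen member, 24.3 kcal/mol, about the same; the trifluoromethyl member, 25.6 kcal/mol.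

How wide is that spread? The eight members have between them a range of 9.3 kcal/mol between the lowest and the highest value of the barrier in electronic energy above the separated molecules at ωB97M-V/def2-TZVP//B3LYP-D3(BJ)/def2-SVP in the gas phase in the series. Does the width hang on the functional? With the functional of the geometries, the calculation arrives at a range of 8.0 kcal/mol between the lowest and the highest value of the barrier in electronic energy above the separated molecules at B3LYP-D3(BJ)/def2-SVP in the gas phase in the series.

A ranking alone explains nothing, so the sceptic's next task is to test other quantities against it, one at a time. The first candidate is the new carbon-carbon bond at the saddle point. The optimised structures have C1-C7 measuring 2.08 Å at the transition state of the trifluoromethyl member, C1-C7 measuring 2.00 Å at the transition state of the acetyl member and C1-C7 measuring 2.09 Å at the transition state of the hydrogen member. Beside these stand C1-C7 measuring 2.00 Å at the transition state of the methoxy member, C1-C7 measuring 2.05 Å at the transition state of the methyl member and C1-C7 measuring 2.08 Å at the transition state of the fluoro member. To these belong C1-C7 measuring 2.01 Å at the transition state of the bromo member and C1-C7 measuring 1.93 Å at the transition state of the methylthio member. Does this distance go along with the barrier?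

Among the eight members, in thirteen of the eighteen pairs that differ in both, the lower barrier in electronic energy above the separated molecules at ωB97M-V/def2-TZVP//B3LYP-D3(BJ)/def2-SVP in the gas phase goes with the shorter C1-C7 distance at the transition state, in the other five with the longer: the two do not go one way together; in six further pairs the barrier differs though that distance does not.

Next come the electrons. Bond orders are Wiberg bond orders in the IAO basis and charges are IAO charges, at B3LYP-D3(BJ)/def2-SVP.

How far have the two new bonds come? On average the two forming bonds stand at 39% of their change in bond order at the transition state of the methoxy member, and the transition state of the methoxy member is early. For comparison, on average the two forming bonds stand at 45% of their change in bond order at the transition state of the acetyl member, and the transition state of the acetyl member is central.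

Do the two new bonds keep pace with each other? At the transition state of the methoxy member, C6-O9 is less advanced than C1-C7, with a synchronicity of 0.72 at the transition state of the methoxy member. C1-C7 is further along than C6-O9 at the transition state of the methylthio member, with a synchronicity of 0.67 at the transition state of the methylthio member. At the transition state of the hydrogen member, C1-C7 and C6-O9 are about equally far along, with a synchronicity of 0.96 at the transition state of the hydrogen member. At the transition state of the trifluoromethyl member, C1-C7 and C6-O9 are about equally far along, with a synchronicity of 0.96 at the transition state of the trifluoromethyl member.

The same four members can be asked about O9, the atom that C6 must bind. The calculation has O9 with a charge of -0.52 e at the transition state of the methoxy member and O9 with a charge of -0.51 e at the transition state of the methylthio member. Beside these stand O9 with a charge of -0.43 e at the transition state of the hydrogen member and O9 with a charge of -0.43 e at the transition state of the trifluoromethyl member.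

That leaves C6 itself, the atom that carries the varied group, and here all eight members can be set in one line. In rising order of the charge on C6 at the transition state: the methylthio member, -0.13 e, and the hydrogen member, -0.12 e, about the same; the bromo member, -0.06 e, and the acetyl member, -0.05 e, and the trifluoromethyl member, -0.04 e, about the same; the methyl member, 0.04 e; the methoxy member, 0.21 e; the fluoro member, 0.30 e. Does the charge on C6 go along with the barrier?

Among the eight members, in fourteen of the twenty-one pairs that differ in both, the lower barrier in electronic energy above the separated molecules at ωB97M-V/def2-TZVP//B3LYP-D3(BJ)/def2-SVP in the gas phase goes with the more positive charge on C6 at the transition state, in the other seven with the more negative: the two do not go one way together; in three further pairs the barrier differs though that charge does not.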